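What can be read off the drawing before any number is asked for? The reactant `C[CH:7]([NH2:3])CN[C:4](=[O:2])O` carries a primary amine nitrogen, N3, on the carbon C7, which also bears a methyl group, the hydrogen H7 and a methylene group. That methylene leads to a second nitrogen, and this nitrogen is bonded to C4, the carbon of a carbamic acid group with a hydroxyl group and the doubly bonded oxygen O2. The product is `[H]/N=C(\C)CNC(O)O`.

Which bonds have to change? C7-H7 breaks and C4-H7 forms. N3-H3 breaks and O2-H3 forms. C7-N3 rises to a double bond, and C4-O2 drops to a single bond. The reacting atoms C7, H7, C4, O2, H3 and N3 make up a ring of six atoms at the transition state.

What would one say without a calculation? The forecaster reasoned that C4 should take up a hydride-like hydrogen only at a high cost. It reasoned that the amine hydrogen should have no push toward O2 until the move of H7 had built up charge on N3 and O2. The forecaster therefore expected C7-H7 to change before O2-H3, and it expected one transition state with two distinguishable phases of motion, which it counted as two stages. The forecaster thought that the product carbon would give up the stabilisation of its carbonyl group, so the transition state should come late. The barrier was expected to be high for these same reasons.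

What has to be fixed before the path is walked? For the energies, what follows is electronic energy at B3LYP-D3(BJ)/def2-SVP in the gas phase wherever nothing else is named, with each barrier counted from the minimum at the reactant end of the path. For the bonds, bond orders are Wiberg bond orders in the IAO basis.

Where do the two hydrogens stand partway up the climb? The thing to look at is H7 between its two carbons against H3 between nitrogen and oxygen: 26% into the stretch of the path in which the bonds change, the electronic energy at B3LYP-D3(BJ)/def2-SVP in the gas phase stands at 54.1 kcal/mol above the minimum at the reactant end of the path; C4-H7 is 1.53 Å long (bond order 0.25), O2-H3 is 1.68 Å long (0.10), C7-H7 is 1.30 Å long (0.63), N3-H3 is 1.03 Å long (0.81).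

The next place to look is close to the top, with the same four bonds in view: 49% into that stretch the energy stands at 64.2 kcal/mol; C4-H7 is 1.21 Å long (bond order 0.68), O2-H3 is 1.48 Å long (0.24), C7-H7 is 1.72 Å long (0.20), N3-H3 is 1.12 Å long (0.65).

Where on this stretch is the transition state itself? The calculation says that the transition state lies at 47% of the stretch of the path in which the bonds change. On its position: the blind forecast that the transition state would be late does not hold: judged by how far the bond changes have come, the transition state is central.

Do the two hydrogens travel as a pair? For the carbon side, C7-H7 reaches half of its change at 33% of the stretch of the path in which the bonds change, and C4-H7 reaches half of its change at 36% of that stretch. For the other hydrogen, N3-H3 reaches half of its change at 59% of that stretch, and O2-H3 reaches half of its change at 59% of that stretch. On the sequence: the blind forecast that C7-H7 would change before O2-H3 along the path holds: along the path C7-H7 changes before O2-H3. At the top of the path, at the transition state, O2-H3 is less advanced than C7-H7.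

Does this spread divide the path into parts? On the shape: the blind forecast that the path would run in two stages does not hold: the path has a single stage.

How high is the top? The calculation gives a barrier of 64.3 kcal/mol in electronic energy above the minimum at the reactant end of the path at B3LYP-D3(BJ)/def2-SVP in the gas phase. Does a second functional on the same geometry give another height? It gives a barrier of 67.3 kcal/mol in electronic energy above the minimum at the reactant end of the path at ωB97M-V/def2-TZVP//B3LYP-D3(BJ)/def2-SVP in the gas phase. On the height: the blind forecast of 50.0 kcal/mol for the barrier in electronic energy above the minimum at the reactant end of the path at B3LYP-D3(BJ)/def2-SVP in the gas phase came out 14.3 kcal/mol too low.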